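`CC(C)[N+:9]([BH3-:4])=[CH2:7]`

The bonds to be made and broken are H4-C7 and B4-H4, in the reaction `CC(C)[N+:9]([BH3-:4])=[CH2:7]>>CC(C)[N:9]([BH2:4])[CH3:7]`. The step drawn here, read from left to right, is a hydride shift from boron to carbon in the Lewis adduct of a borane and an imine. The step starts from the Lewis adduct of the borane and the imine, and the B-N bond stays; the saddle point and the path are computed here for that adduct alone, in the gas phase. The reactant is a neutral molecule with two formal charges: N9 bears the positive one and B4 the negative one. N9 carries three substituents: the isopropyl group through a single bond, B4 through a single bond, and the methylene carbon C7 through a double bond. B4 holds three hydrogens, H4 among them, and C7 holds two. In the step, B4-H4 breaks and H4-C7 forms, while C7-N9 drops to a single bond. The product carries no formal charges; C7 is now a methyl carbon with three hydrogens, and B4 bears two hydrogens. The class here is one where one molecule passes through the saddle point; the barriers stand above the reactant at its lowest located minimum, and B3LYP-D3(BJ)/def2-SVP, gas phase, supplied energies, geometries and harmonic frequencies. A barrier with zero-point energy is the electronic barrier plus the change in the energy that vibrations retain at absolute zero. A barrier of 28.7 kcal/mol with zero-point energy stands beside this step's electronic barrier of 30.0 kcal/mol: the correction is -1.3 kcal/mol. The class is counted over 108 steps: their median correction is -1.4 kcal/mol, and four in five of them fall between -1.7 kcal/mol and -0.9 kcal/mol; the step told here lies inside that range. The class's lesson for a further step: electronic barrier less 1.4 kcal/mol for the barrier with zero-point energy; a margin of 0.5 kcal/mol covered at least four in five counted steps. Tried on this step: 30.0 kcal/mol with 1.4 kcal/mol taken off comes to 28.6 kcal/mol; the calculation gives 28.7 kcal/mol: 0.1 kcal/mol off, inside the margin.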